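Three bonds are at stake in `CO[B:8](OC)[CH2:6]/[CH:1]=[CH:9]/Cl.c1coc([CH:5]=[O:4])n1>>CO[B:8](OC)[O:4][C@H:5](c1ncco1)[C@@H:9](Cl)[CH:1]=[CH2:6]`: C9-C5 and B8-O4 form, and C6-B8 breaks. The step drawn here, read from left to right, is an allylboration of an aldehyde. The boron compound `CO[B:8]([CH2:6]/[CH:1]=[CH:9]/Cl)OC` is a dimethyl ester of a boronic acid: B8 carries two methoxy groups and a three-carbon chain attached through its methylene carbon C6. Along that chain, C1 and C9 share a double bond, drawn trans, and a chlorine atom sits on C9. The aldehyde `[O:4]=[CH:5]c1ncco1` has its formyl carbon C5 double-bonded to O4 and attached to the carbon between the nitrogen and the oxygen of an oxazole ring. The reacting atoms B8, O4, C5, C9, C1 and C6 form a ring of six atoms. The two molecules give one product, the borate ester `[CH2:6]=[CH:1][C@H:9](Cl)[C@H:5]([O:4][B:8](OC)OC)c1ncco1`. In it, the new C9-C5 bond joins the former aldehyde carbon to the chlorine-bearing carbon, and the new B8-O4 bond ties boron to the former carbonyl oxygen. With C6-B8 lost, B8 holds three oxygen atoms: O4 and those of the two methoxy groups. O4-C5 drops to a single bond; C9-C1 drops to a single bond; C1-C6 rises to a double bond, which makes C6 the terminal methylene of a vinyl group on C9. C5 and C9 are stereocentres in the product, each drawn with a defined configuration. The level is B3LYP-D3(BJ)/def2-SVP in the gas phase, for geometries and harmonic frequencies too; the two reaction energies told here are taken between the separate, relaxed molecules of the two sides, as the product side's energy less the reactant side's; in this class two molecules become one; free energies are for ideal gases at 298.15 K, each species at 1 atm. For this step the calculation gives a reaction energy of -45.1 kcal/mol in electronic energy and of -29.1 kcal/mol in free energy: its correction is +16.0 kcal/mol. +13.1 kcal/mol is the entropy term by itself: two freely moving molecules have become one, which trades translation and rotation for vibration; zero-point energy and thermal enthalpy make up the other +2.9 kcal/mol of the correction. Whatever the class, over 22,021 computed steps in which two molecules become one, the largest with 28 non-hydrogen atoms, the median of the corrections is +18.1 kcal/mol and four in five fall between +16.1 kcal/mol and +19.7 kcal/mol; for a step whose class is not counted, that gives: electronic reaction energy plus 18.1 kcal/mol, margin 2.0 kcal/mol. That count is mostly of cycloadditions, though, and a whole class of any kind can lie outside its margin, often at about 15 kcal/mol. In this one class 98 steps are counted: median correction +16.9 kcal/mol, four fifths of them between +15.9 kcal/mol and +18.5 kcal/mol; this step lies inside that range. With the class known, add 16.9 kcal/mol to a further step's electronic reaction energy to get the one in free energy, with a margin of 1.6 kcal/mol, as far as that range reaches from the median; it is the correction's spread that the margin measures: how accurate the reaction energy is at this level is another matter. For this step the coarser estimate is -27.0 kcal/mol, the computed value -29.1 kcal/mol: 2.1 kcal/mol away, outside the coarser rule's margin of 2.0 kcal/mol. The class's rule yields -45.1 kcal/mol plus 16.9 kcal/mol, that is -28.2 kcal/mol, and leaves 0.9 kcal/mol to the computed -29.1 kcal/mol: inside the class's margin of 1.6 kcal/mol; the nearer estimate is the class's.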